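`N#CC[C:6](CC#N)=[C:1]=O.FC(F)(F)[C:5]#[CH:4]`

Two cyanomethyl groups sit on C6 of the ketene `N#CC[C:6](=[C:1]=O)CC#N`, each placing a methylene carbon between C6 and a cyano group, while C1, the neighbouring ketene carbon, bears the oxygen. In the alkyne `[CH:4]#[C:5]C(F)(F)F`, a trifluoromethyl group sits directly on C5, and C4, the terminal carbon, bears a single hydrogen. The reaction as drawn is `N#CC[C:6](CC#N)=[C:1]=O.FC(F)(F)[C:5]#[CH:4]>>N#CC[C:6]1(CC#N)[C:1](=O)[CH:4]=[C:5]1C(F)(F)F`. The step drawn here, read from left to right, is a [2+2] cycloaddition of a ketene with an alkyne to a cyclobutenone. On the left stand two separate molecules; on the right stands one, `N#CC[C:6]1(CC#N)[C:1](=O)[CH:4]=[C:5]1C(F)(F)F`, which contains a ring of four carbon atoms and every atom of both reactants. Nothing is split off. Two bonds form, each between a ketene carbon and an alkyne carbon. C6-C5 is a new bond that links the carbon with the two cyanomethyl groups to the carbon with the trifluoromethyl group. C1-C4 is a new bond that links the oxygen-bearing carbon to the carbon with the hydrogen. C6-C1, a double bond in the ketene, drops to a single bond. C4-C5, a triple bond in the alkyne, is a double bond in the product. C1 has two double bonds in the ketene and one in the product, the one to oxygen. C6 has one double bond in the ketene and only single bonds in the product, four of them to carbon. Each reaction energy is the difference between the separate, relaxed molecules of the two sides: what the product side has, less what the reactant side has; a single level serves throughout, B3LYP-D3(BJ)/def2-SVP in the gas phase, for geometries and harmonic frequencies too; in this class two molecules become one; free energies are for ideal gases at 298.15 K, each species at 1 atm; the entropy term of a correction is minus that temperature times the change of entropy, so a loss of entropy gives it a plus sign. This step has an electronic reaction energy of -51.5 kcal/mol; in free energy it stands at -35.0 kcal/mol: a correction of +16.5 kcal/mol. Two molecules end as one, so free motion has turned into vibration: the entropy term alone comes to +13.7 kcal/mol; zero-point energy and thermal enthalpy make up the other +2.8 kcal/mol of the correction. Whatever the class, over 30,148 computed steps in which two molecules become one, the largest with 28 non-hydrogen atoms, +18.1 kcal/mol is the median correction, and from +16.0 kcal/mol to +19.8 kcal/mol lie four in five; where no class is known, the rule by the count of molecules serves: add 18.1 kcal/mol to the electronic reaction energy and keep a margin of 2.1 kcal/mol. That count is mostly of cycloadditions, though, and a whole class of any kind can lie outside its margin, often at about 15 kcal/mol. Among 108 counted steps of this class the median correction is +16.4 kcal/mol; +15.1 kcal/mol to +18.1 kcal/mol holds four in five; the step told here stands inside that range. For a further step of the class: add 16.4 kcal/mol to its electronic reaction energy to obtain the one in free energy; margin 1.7 kcal/mol, that range's farthest reach from its median, which covers at least four in five of the counted steps; a margin here is on the correction alone, not on the reaction energy's own accuracy. This step by the count of molecules: -33.4 kcal/mol, against -35.0 kcal/mol from the calculation, a gap of 1.6 kcal/mol, inside the count's margin of 2.1 kcal/mol. With the class's median instead, -51.5 kcal/mol plus 16.4 kcal/mol makes -35.1 kcal/mol, 0.1 kcal/mol away from the computed -35.0 kcal/mol, inside the class's margin of 1.7 kcal/mol; on this step the class's rule is the closer of the two.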